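Begin, class, with the frontier orbitals of the two molecules in front of you: partner A is `C[C:9]#[N+:7][S-:1]`, which bears S1, N7 and C9, and partner B is `C/[N:3]=[CH:2]/CCC#N`, which bears C2 and N3. On the one side you have the HOMO of partner A at -5.7 eV at B3LYP-D3(BJ)/def2-SVP and the LUMO of partner A at -0.2 eV at B3LYP-D3(BJ)/def2-SVP. Set beside them the HOMO of partner B at -7.1 eV at B3LYP-D3(BJ)/def2-SVP and the LUMO of partner B at -0.5 eV at B3LYP-D3(BJ)/def2-SVP. Which filled orbital sits closest to which empty one? The gap from the HOMO of partner A to the LUMO of partner B at B3LYP-D3(BJ)/def2-SVP, 5.2 eV, is smaller than the gap from the HOMO of partner B to the LUMO of partner A at B3LYP-D3(BJ)/def2-SVP, 6.9 eV.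

Keep that in mind and look at the step as drawn: `C[C:9]#[N+:7][S-:1].C/[N:3]=[CH:2]/CCC#N>>C[C:9]1=[N:7][S:1][N:3](C)[C@H:2]1CCC#N`. As drawn, from left to right, this step is a 1,3-dipolar cycloaddition of a nitrile sulfide to an imine. This way round is one of two ways in which these two partners could add; calculation alone does not settle which way such partners take in an experiment.

What must happen here? Read the drawing atom by atom. Two bonds form, C9-C2 and S1-N3. C2-N3 drops to a single bond, and N7-C9 drops from a triple to a double bond. The product holds a five-membered ring. Which groups sit on the reacting atoms? C9 carries a methyl group, N3 carries another, and C2 bears a hydrogen and a chain that ends in a cyano group. S1 and N7 carry no group at all.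

How far apart are the atoms of the new bonds at the transition state, and how far has each bond come? The optimised structure has lengths of 2.07 Å for C9-C2 and 2.56 Å for S1-N3 at the transition state. For the second question, you need a convention: the bond orders are of Wiberg's kind, in the IAO basis and the charges are IAO charges, at B3LYP-D3(BJ)/def2-SVP. C9-C2 has made 41% of its change in bond order at the transition state, and S1-N3 has made 33% of its change in bond order. Where on the path does that put the saddle point? The transition state is early, and the path has a single stage. Which partner gives electrons on the way there? Partner A has given up 0.11 e of charge at the transition state, and partner B has taken up 0.11 e of charge at the transition state.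

What does it cost to bend each partner into shape? For energies, keep this in mind: unless the sentence names something else, read every energy as electronic energy at ωB97M-V/def2-TZVP on geometries from B3LYP-D3(BJ)/def2-SVP in the gas phase and every barrier as measured from the separated molecules. The electronic distortion energy of partner A at B3LYP-D3(BJ)/def2-SVP in the gas phase, 21.0 kcal/mol, is larger than that of partner B, 13.0 kcal/mol. Against that cost stands an electronic interaction energy of -23.1 kcal/mol between the two distorted partners at the transition state at B3LYP-D3(BJ)/def2-SVP in the gas phase.

How high is the climb, then? The calculation gives a barrier of 16.8 kcal/mol above the separated molecules, in electronic energy at ωB97M-V/def2-TZVP//B3LYP-D3(BJ)/def2-SVP in the gas phase. And where does the step end? It ends at a -35.5 kcal/mol reaction energy between the separate, relaxed molecules of the two sides, in electronic energy at ωB97M-V/def2-TZVP//B3LYP-D3(BJ)/def2-SVP in the gas phase.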